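What could the forecaster see, and what not? It saw the drawn reactant `CN([CH:1]=[O:4])[C:6]1([OH:9])N[C:7]1(C)C`, the drawn product `CN1[CH:1]([OH:4])[C:7](C)(C)N[C:6]1=[O:9]`, and the list of bonds that change. It saw no number from any calculation.

What do the drawings themselves say? In the reactant C6 and C7 sit in a three-membered ring with a nitrogen atom. C6 carries the hydroxyl group, whose atoms are O9 and H9, and it also carries the nitrogen of the formamide group. C7 carries two methyl groups. The formyl carbon is C1, and its oxygen is O4. In the product a five-membered ring holds C1, C7, C6 and both nitrogen atoms. Between the two drawings C7-C1 forms and C7-C6 breaks. O4-H9 forms and O9-H9 breaks. C6-O9 rises to a double bond, and C1-O4 drops to a single bond. The six reacting atoms make a ring of six at the transition state.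

How did the forecaster come to its barrier? The forecaster reasoned that the small ring and the two methyl groups would leave C7-C6 weakened. It expected the product to lie well below the reactant. The forecaster argued that three demands would nevertheless keep the barrier up: a carbon-carbon bond would have to stretch, C7 would have to reach C1, and a proton would have to be handed between two oxygen atoms that it pictured as some distance apart.

What did it expect of the geometry? C7-C6 should, in the forecaster's view, be stretched past a bonding distance at the transition state. It expected O4-H9 to be partly made, with the proton about equally distant from the two oxygen atoms. The forecaster judged that the energy release would speak against a late transition state, and it concluded that the transition state should be central.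

What does the saddle point look like? The calculation gives lengths of 2.37 Å for C7-C1 and 1.29 Å for O4-H9 and 1.95 Å for C7-C6 and 1.19 Å for O9-H9 at the transition state.

How far has each bond changed there? A word on terms: by bond order is meant the Wiberg bond order in the IAO basis, by charge the IAO charge, at B3LYP-D3(BJ)/def2-SVP on the data set's geometries. On the two carbon-carbon bonds the calculation gives this much: C7-C6 has made 62% of its change in bond order at the transition state, and C7-C1 has made 31% of its change in bond order. On the two bonds to the proton: O4-H9 and O9-H9 are about equally far along at the transition state. Over all four, the four forming and breaking bonds have made 45% of their change in bond order on average at the transition state.

Where does the charge sit? The calculation puts 0.45 e on C6 and 0.23 e on C1, the two carbon atoms between which C7 changes hands.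

How are the energies counted? Here energies are given in electronic energy at B3LYP-D3/TZVP in the gas phase, unless something else is named, and a barrier is counted from the reactant as the data set optimised it on its own. The RGD1 data set reports no path followed from this saddle point at a DFT level; it assigned the saddle point to this reaction with a trained classifier; the energies, at B3LYP-D3/TZVP, are the set's own, and the bond orders and charges are ours, at B3LYP-D3(BJ)/def2-SVP on the set's geometries.

How high is the saddle point? The calculation gives a barrier in electronic energy at B3LYP-D3/TZVP in the gas phase (above the reactant as the data set optimised it on its own) that comes to 63.7 kcal/mol.

Where does the product lie? The calculation gives a -36.9 kcal/mol reaction energy in electronic energy at B3LYP-D3/TZVP in the gas phase (between the molecules of the two sides, each as the data set optimised it on its own).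

And the way back? For the back reaction the calculation gives a reverse barrier of 100.6 kcal/mol in electronic energy at B3LYP-D3/TZVP in the gas phase (above the product as the data set optimised it on its own).

Now the verdicts, item by item. On the barrier: the blind forecast of 33.0 kcal/mol for the barrier in electronic energy at B3LYP-D3/TZVP in the gas phase (above the reactant as the data set optimised it on its own) lies 30.7 kcal/mol under the calculated value.

On the breaking carbon-carbon bond: the blind forecast of 2.05 Å for C7-C6 at the transition state is 0.10 Å longer than the calculated value and counts as a hit.

On the new bond to the proton: the forecast of 1.30 Å for O4-H9 is 0.01 Å longer than the calculated value and counts as a hit.

On the position of the transition state: the blind forecast that the transition state would be central holds: this is a central transition state.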